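What has to be made and broken in `c1nccc(-c2c(nc(n2C)-c2cn([C:9](C)C)nn2)-c2ccc(F)cc2)c1.O(C([CH:5]=[CH2:4])=O)C>>n1(cc(nn1)-c1nc(-c2ccc(F)cc2)c(-c2ccncc2)n1C)[C:9]([CH2:4][CH:5]C(=O)OC)(C)C`? Read the labels: C9-C4 forms, and no bond breaks. C4-C5 becomes single. As drawn, the step is an addition of a carbon radical to an alkene that carries an acceptor group.

Now the groups on the reacting atoms. C9 carries two methyl groups and a ring nitrogen, and it has no hydrogen. That ring is five-membered, with three nitrogens. Further out it bears a second five-membered ring, with two nitrogens, and this one carries a methyl group, a fluorophenyl group and a pyridine ring. On the alkene, C4 is the methylene end. C5 carries one hydrogen and the ester group. The new bond goes to C4, and in the product the radical carbon is C5, next to the ester group.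

So what do you ask of the transition state? How far apart are C9 and C4 there? The calculation finds C9-C4 measuring 2.21 Å at the transition state, and C9-C4 at 1.57 Å at the path's product end. And the alkene bond? The three structures show C4-C5 measuring 1.32 Å at the reactant end of the path, C4-C5 at 1.36 Å at the saddle point and C4-C5 at 1.48 Å at the end of the path.

What is the barrier, then? For the energies, the zero is the partners' complex, in gas-phase free energy (298 K and 1 atm, Grimme's treatment of low modes). The neural network potential OrbMol v2 yielded the energies and structures. The calculation gives this step a barrier that comes to 9.7 kcal/mol. And where does the step come out? The computed energies give a reaction energy that comes to -10.0 kcal/mol between the minima at either end. The start is one located arrangement of the partners, in one conformer, which need not be the lowest. The potential stands in for ωB97M-V/def2-TZVPD.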